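`FC(F)(F)[C:6]([CH:8]=[CH2:4])=[O:9].C1CO[CH:2]=[CH:7]C1>>FC(F)(F)[C:6]1=[CH:8][CH2:4][C@H:7]2CCCO[C@H:2]2[O:9]1`

`[CH2:4]=[CH:8][CH:6]=[O:9].C1CO[CH:2]=[CH:7]C1>>C1CO[C@@H:2]2[O:9][CH:6]=[CH:8][CH2:4][C@@H:7]2C1`

As drawn, from left to right, either reaction is a hetero-Diels-Alder reaction of a heterodiene with an alkene.

One change separates the two drawings: the group on C8 is trifluoroacetyl in the trifluoroacetyl member and formyl in the formyl member, so C6 carries a trifluoromethyl group in the trifluoroacetyl member and a hydrogen in the formyl member. The heterodiene is the chain of C4, C8, C6 and O9: trifluoromethyl vinyl ketone in the trifluoroacetyl member, acrolein in the formyl member. The alkene partner is the same in both: dihydropyran, a ring of six atoms with one ring oxygen, and C2 of its double bond C7-C2 is attached to that oxygen.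

In both members two bonds form, C4-C7 and O9-C2. C4-C8 drops to a single bond, C6-O9 drops to a single bond, C7-C2 drops to a single bond, and C8-C6 rises to a double bond.

The trifluoromethyl group stands on C6, a heterodiene atom that takes on no new bond to another atom, and C6 is bonded to O9, which does.

Each product has two rings of six atoms sharing C7-C2: the dihydropyran ring and a new one of O9, C6, C8, C4, C7 and C2, with its double bond at C8-C6. C2 now carries two oxygens. In the trifluoroacetyl member's product the trifluoromethyl group stays on C6; in the formyl member's product that place holds a hydrogen.

Which barrier is the lower is said only for gaps over 1.0 kcal/mol; the zero of both barriers is the separated molecules; one set of geometries, from B3LYP-D3(BJ)/def2-SVP, serves both levels; the barriers are given in electronic energy, in the gas phase.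

The trifluoroacetyl member comes to a barrier of 17.1 kcal/mol at M06-2X/def2-TZVP, the formyl member to one of 23.3 kcal/mol; the trifluoroacetyl member's is the lower by 6.2 kcal/mol.

At ωB97M-V/def2-TZVP one finds a barrier of 17.4 kcal/mol for the trifluoroacetyl member and of 23.3 kcal/mol for the formyl member; between the two lies a gap of 5.9 kcal/mol, the trifluoroacetyl member being the lower.

Set against M06-2X/def2-TZVP, ωB97M-V/def2-TZVP moves the trifluoroacetyl member's barrier by +0.3 kcal/mol and the formyl member's by 0.0 kcal/mol; taken as the formyl member's barrier less the trifluoroacetyl member's, the gap is +6.2 kcal/mol at M06-2X/def2-TZVP and +5.9 kcal/mol at ωB97M-V/def2-TZVP, a move of 0.3 kcal/mol.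

Over 112 counted pairs, made of 141 reactions of this class, the sizes of the moves have these medians: 0.4 kcal/mol for a barrier, 0.3 kcal/mol for a gap; for eight of ten gaps the move is 0.4 kcal/mol or less; where the gap is called at M06-2X/def2-TZVP, in 69 pairs, the order holds at ωB97M-V/def2-TZVP in 66, turns in none and is too close to call in 3; this pair is among those counted.

With a further pair of the class in view, the gap at ωB97M-V/def2-TZVP is estimated as the gap at M06-2X/def2-TZVP, plus or minus 0.4 kcal/mol in eight cases of ten; a barrier by itself moves by 0.4 kcal/mol in the median, more than a gap (0.3 kcal/mol) but less than twice as far; these numbers leave aside how near either level comes to the truth.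

Worked on this pair: a move of 0.3 kcal/mol, within the allowance of 0.4 kcal/mol; the pair's order holds: the trifluoroacetyl member has the lower barrier at M06-2X/def2-TZVP and at ωB97M-V/def2-TZVP.

How often such an estimate holds was counted on some computed cases of the class; for further cases it may hold less often.

The members are compared by their exo transition states, and the endo ones are left out.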